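What the forecaster could see in this case was the drawing: the structures of the two reacting molecules, the bonds that change, the level and the medium. What it could not see was any number of the calculation: no energy, no distance, no bond order. The step is drawn as `C[N+:6](=[CH2:7])[CH2-:5].C[C:4](CO)=[CH2:8]>>C[N:6]1[CH2:7][CH2:8][C@:4](C)(CO)[CH2:5]1`. The step drawn here, read from left to right, is a 1,3-dipolar cycloaddition of an azomethine ylide to an alkene. Partner A is `[CH2:7]=[N+:6]([CH2-:5])C`, which bears C5, N6 and C7, and partner B is `[CH2:8]=[C:4](C)CO`, which bears C4 and C8.

Partner A has a formal positive charge on N6, a formal negative charge on C5 and a drawn double bond from N6 to C7, and N6 also carries a methyl group. In partner B a double bond joins C4 to the terminal methylene carbon C8, and C4 carries a methyl group and a hydroxymethyl group. Two bonds form, C7-C8 and C5-C4, and the five-membered ring of the product closes through N6, C7, C8, C4 and C5. C7-N6 drops to a single bond, and C8-C4 drops to a single bond.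

The forecaster reasoned that partner A had no stabilising group on either terminal carbon. It pictured the ylide as a very electron-rich, high-lying dipole. The alkene of partner B was thought to be essentially unactivated, and the forecaster expected the ylide to donate into it. The intrinsic barrier should then be low. The forecaster assumed that the two substituents on C4 would raise the barrier slightly above that of a bare alkene. It concluded with one figure for the barrier above the separated molecules. The forecaster reasoned that trading pi bonds for sigma bonds would make the step strongly exothermic, and it inferred that the transition state should be early with both forming bonds still long. C5 would attack the substituted carbon C4, while C7 would attack the terminal carbon C8. The forecaster argued that the groups on C4 would keep C5-C4 the longer of the two forming bonds, and it expected C7-C8 to be further advanced. It inferred a figure for each of the two lengths.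

Now the calculation, beginning with the energies. What follows is electronic energy at B3LYP-D3(BJ)/def2-TZVP on geometries from B3LYP-D3(BJ)/def2-SVP in the gas phase, with each barrier counted from the separated molecules, wherever nothing else is named. The overall step carries a reaction energy that comes to -64.4 kcal/mol between the separate, relaxed molecules of the two sides, in electronic energy at B3LYP-D3(BJ)/def2-TZVP//B3LYP-D3(BJ)/def2-SVP in the gas phase. How high is the saddle point on the way there? For the climb from the associated pair the calculation has a barrier of 4.2 kcal/mol above the complex of the two partners, in electronic energy at B3LYP-D3(BJ)/def2-TZVP//B3LYP-D3(BJ)/def2-SVP in the gas phase. That saddle point also carries a barrier of 0.1 kcal/mol above the separated molecules, in electronic energy at B3LYP-D3(BJ)/def2-TZVP//B3LYP-D3(BJ)/def2-SVP in the gas phase. The blind forecast of 10.5 kcal/mol for the barrier in electronic energy above the separated molecules at B3LYP-D3(BJ)/def2-TZVP//B3LYP-D3(BJ)/def2-SVP in the gas phase came out 10.4 kcal/mol too high.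

Bringing the partners into their saddle-point shapes has a price: the electronic distortion energy of partner A at B3LYP-D3(BJ)/def2-SVP in the gas phase, 5.1 kcal/mol, and that of partner B, 5.7 kcal/mol, are about the same. Against this price stands an electronic interaction energy of -13.5 kcal/mol between the two distorted partners at the transition state at B3LYP-D3(BJ)/def2-SVP in the gas phase.

The geometry comes next. The optimised structure has C7-C8 measuring 2.52 Å at the transition state. The forecast of 2.20 Å for C7-C8 came out 0.32 Å too short. The same structure has C5-C4 measuring 2.49 Å. The forecast of 2.45 Å for C5-C4 came out 0.04 Å too short, which counts as a hit. In the finished ring the path ends with C7-C8 measuring 1.54 Å at the product end of the path and C5-C4 measuring 1.57 Å.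

The remaining question concerns how far the bonds have come at the saddle point. The bond orders are of Wiberg's kind, in the IAO basis, at B3LYP-D3(BJ)/def2-SVP. The bond order of C7-C8 at the transition state, 0.24, and that of C5-C4, 0.23, are about the same. The bonds drawn in the partners appear there as C7-N6 with a bond order of 1.35 at the transition state, C8-C4 with a bond order of 1.65 and N6-C5 with a bond order of 1.33. C7-C8 stands at 22% of its change in bond order, and C5-C4 stands at 21% of its change in bond order. The path has a single stage, and along the path C7-C8 and C5-C4 change together. C7-C8 and C5-C4 are about equally far along at the transition state. On average the two forming bonds stand at 22% of their change in bond order at the transition state. The blind forecast that the transition state would be early holds: the saddle point is early. With the geometries unchanged, a better level, ωB97M-V/def2-TZVP, gives this step a reaction energy of -76.6 kcal/mol.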